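Notes on this step, for later. The forecaster had the drawn structures, the list of bonds that change, the level and the medium. It had none of the computed energies, lengths or bond orders.

The reaction as drawn: `CC[C:1]1=[C:10](Cl)[C:5](=[O:7])[C:6](=[O:2])[O:9]1>>CC[C:1]([C:10](Cl)=[C:5]=[O:7])=[O:9].[C-:6]#[O+:2]`.

The step drawn here, read from left to right, is a loss of carbon monoxide from a furan-2,3-dione to an alpha-oxoketene.

Reading the reactant first: the ring has five atoms, C1, C10, C5, C6 and O9. C1 carries the ethyl group, C10 carries the chlorine, and the two are joined by a double bond. C5 and C6 are neighbouring carbonyl carbons, with O7 on C5 and O2 on C6. O9 is the ring oxygen, bonded to C1 and C6. Two bonds break, O9-C6 and C6-C5, so C6 leaves the ring with O2 attached as carbon monoxide. What stays behind is an open chain. O9-C1 rises to a double bond, C10-C1 drops to a single bond and C5-C10 rises to a double bond, while in the departing carbon monoxide C6-O2 rises to a triple bond. The chain ends in a ketene made of C10, C5 and O7, with a ketone at C1.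

The forecaster pictured both ring bonds to C6 breaking in one event. The forecaster reasoned that the departing carbon monoxide would be a stable closed-shell molecule. It reasoned that the step should gain translational entropy as well. The forecaster concluded that the barrier should stay clear of the severe range. The forecaster reasoned that C6-C5 should be the weakest bond in the ring because it links two carbonyl carbons. It expected that bond to stretch well beyond a normal single bond. The forecaster thought that the ester group should hold O9-C6 back. It expected O9-C6 to stretch less. The forecaster pictured one bond well stretched and the other only starting, and it concluded that the transition state should sit in the middle of the path.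

Now the calculation, starting with the height of the climb. The level is ωB97M-V/def2-TZVP//B3LYP-D3(BJ)/def2-SVP in the gas phase and the energies are given in free energy (harmonic, 1 atm), unless something else is named; a barrier is counted from the reactant at its lowest located minimum. The calculation gives a 27.4 kcal/mol barrier in free energy (harmonic, 1 atm) above the reactant at its lowest located minimum at ωB97M-V/def2-TZVP//B3LYP-D3(BJ)/def2-SVP in the gas phase for the loss of carbon monoxide. The blind forecast of 31.0 kcal/mol for the barrier in free energy (harmonic, 1 atm) above the reactant at its lowest located minimum at ωB97M-V/def2-TZVP//B3LYP-D3(BJ)/def2-SVP in the gas phase came out 3.6 kcal/mol too high. Across the full step there is a reaction energy in free energy (harmonic, 1 atm) between the separate, relaxed molecules of the two sides at ωB97M-V/def2-TZVP//B3LYP-D3(BJ)/def2-SVP in the gas phase that comes to 2.7 kcal/mol.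

Next, the two ring bonds to C6. The optimised structures have O9-C6 measuring 1.39 Å at the reactant end of the path and O9-C6 measuring 2.16 Å at the transition state. The forecast of 1.75 Å for O9-C6 came out 0.41 Å too short. The other ring bond to the departing carbon shows C6-C5 measuring 1.56 Å at the reactant end of the path and C6-C5 measuring 2.17 Å at the transition state. The forecast of 2.05 Å for C6-C5 came out 0.12 Å too short, which counts as a hit.

Lengths are one measure, bond orders another. By bond order is meant the Wiberg bond order in the IAO basis, by charge the IAO charge, at B3LYP-D3(BJ)/def2-SVP. The departing carbon gives C6 with a charge of 0.47 e at the reactant end of the path, and then C6 with a charge of 0.25 e at the transition state. Its ring neighbour gives C5 with a charge of 0.29 e at the reactant end of the path, and then C5 with a charge of 0.43 e at the transition state. In the chain that stays behind, the structure has O9-C1 with a bond order of 1.65, C5-C10 with a bond order of 1.44 and C10-C1 with a bond order of 1.14. The two carbonyl units show C6-O2 with a bond order of 2.43 and C5-O7 with a bond order of 1.99. The breaking bonds stand at O9-C6 with a bond order of 0.19 and C6-C5 with a bond order of 0.29.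

How far has each change come, and in what shape? The path has a single stage. Along the path C6-C5 lags behind O9-C6. O9-C6 has made 81% of its change in bond order at the transition state, and C6-C5 has made 67% of its change in bond order. On average the two breaking bonds stand at 74% of their change in bond order. The blind forecast that the transition state would be central does not hold: the saddle point is late.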